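Bonds to break in `C/C(OC(C)C)=[C:3]1\[CH2:2][C:6](=O)[O:1]1>>CC(OC(C)C)=[C:3]=[CH2:2].O=[C:6]=[O:1]`: C2-C6 and O1-C3; the drawing has no bond to make between atoms that start apart. The step drawn here, read from left to right, is a loss of carbon dioxide from a 4-alkylidene beta-lactone to an allene. The reactant is a four-membered ring of O1, C3, C2 and C6. O1 is the ring oxygen, bonded to C3 and C6. C6 is the carbonyl carbon of the lactone, with its carbonyl oxygen outside the ring. C2 is a methylene carbon between C3 and C6. C3 has a double bond out of the ring to a carbon bearing a methyl group and an isopropoxy group, whose oxygen is bonded directly to that alkene carbon. On the product side, C2-C6 and O1-C3 are gone. C6-O1 rises to a double bond, and C6 leaves with its two oxygens as carbon dioxide. C2-C3 rises to a double bond. C3 then has double bonds to both of its carbon neighbours: C2 is the methylene end of the allene, and the carbon with the methyl and isopropoxy groups is the other end. As its zero a barrier has the reactant at its lowest located minimum; barriers are told in electronic energy, at B3LYP-D3(BJ)/def2-SVP; every structure stays as optimised in the gas phase; a solvent model changes the energy alone. From the gas phase to a conductor-like polarizable continuum model of toluene this step's barrier goes from 47.0 kcal/mol to 46.2 kcal/mol, a shift of -0.8 kcal/mol with the change of medium. With 62 steps of this class counted, eight of ten shifts lie from -1.9 kcal/mol to -0.4 kcal/mol, around a median of -1.1 kcal/mol; this step is one of the counted; it lies within that span. Where a further step of this class comes in, its barrier in the gas phase less 1.1 kcal/mol stands for the one in the conductor-like model of toluene; the margin on that is 0.8 kcal/mol, the farthest that the span runs from its median; that margin is on the change of medium alone; more than half of the median shift is margin here (0.8 kcal/mol of 1.1 kcal/mol): the direction carries to a further step, the size much less so. On the present step 47.0 kcal/mol less 1.1 kcal/mol comes out at 45.9 kcal/mol, beside 46.2 kcal/mol computed in the conductor-like model of toluene, a distance of 0.3 kcal/mol, inside the margin; with nothing taken off the gap would be 0.8 kcal/mol.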